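Question: what happens, bond by bond, along the path of `C1COC(C[C:1]#[CH:9])O1.C[BH:7]C>>C[B:7](C)/[CH:9]=[CH:1]/CC1OCCO1`, from the reactant end to the product end?

Answer: at the reactant end of the path the bonds are those of the two partners as drawn. The alkyne `C1COC(C[C:1]#[CH:9])O1` has a triple bond between C1 and C9. C9 is the terminal carbon and carries one hydrogen of its own. C1 carries a methylene group, and that methylene group leads to the carbon between the two oxygens of a five-membered ring. The borane `C[BH:7]C` has boron B7 with three neighbours: two methyl carbons and H7.

As drawn, from left to right, this step is a hydroboration of an alkyne by a free monomeric borane, boron and hydrogen adding to one side over four centres.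

Comparing the two sides of the drawing, two bonds form, C9-B7 and C1-H7, and one breaks, B7-H7. C9-C1 is triple on the left and double on the right. The five-membered ring and both methyl groups on boron are drawn alike on both sides.

The structures leave open how high the path climbs, where its highest point stands and in which order the bonds change. These questions are taken up in turn along the path. Unless something else is named, an energy here is an electronic energy at B3LYP-D3(BJ)/def2-SVP in the gas phase and a barrier is counted from the complex of the two partners. By bond order is meant the Wiberg bond order in the IAO basis.

The atoms to watch on the way up are B7 and C9, and also H7 and C1. 25% into the stretch of the path in which the bonds change, the electronic energy at B3LYP-D3(BJ)/def2-SVP in the gas phase stands at 5.5 kcal/mol above the complex of the two partners; C9-B7 is 1.85 Å long (bond order 0.46), C1-H7 is 2.06 Å long (0.05), B7-H7 is 1.23 Å long (0.86). Where does the transition state lie? The transition state comes at 32% of the stretch of the path in which the bonds change. How high does it stand? The calculation gives a 5.9 kcal/mol barrier at B3LYP-D3(BJ)/def2-SVP in the gas phase, in electronic energy, above the complex of the two partners. Beside it stands a 6.4 kcal/mol barrier at ωB97M-V/def2-TZVP//B3LYP-D3(BJ)/def2-SVP in the gas phase, in electronic energy, above the complex of the two partners.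

How far have the forming and breaking bonds come by then? The three forming and breaking bonds have made 27% of their change in bond order at the transition state, on average: by that measure (under 40% early, over 60% late) it is early; where it lies on the way, in per cent of the stretch, is another measure. Which of the two new bonds has come further at that point? C9-B7 is further along than C1-H7 at the transition state. And do C9-B7 and C1-H7 change together or one after the other? Along the path C1-H7 lags behind C9-B7. As for the whole step, along the path the bonds change in one stage.

Now look once more at the three bonds C9-B7, C1-H7 and B7-H7. 98% into the stretch of the path in which the bonds change, the electronic energy at B3LYP-D3(BJ)/def2-SVP in the gas phase stands at 30.7 kcal/mol below the complex of the two partners; C9-B7 is 1.57 Å long (bond order 0.98), C1-H7 is 1.11 Å long (0.90), B7-H7 is 2.14 Å long (0.03). At 98% of that stretch the path is not yet at its end: the energy there lies 17.7 kcal/mol above the minimum at the product end of the path. The step comes out with a reaction energy of -48.4 kcal/mol at B3LYP-D3(BJ)/def2-SVP in the gas phase, in electronic energy, between the minima at the two ends of the path.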